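The question is which bonds change in the step `[H]/[N:2]=[C:9](/C=C)O[CH2:6][CH2:1][OH:3]>>C=C[C:9]1([NH2:2])O[CH2:6]1.[O:3]=[CH2:1]`, and how its barrier stands in two kinds of calculation beside the other steps of its class.

The reactant `[H]/[N:2]=[C:9](/C=C)O[CH2:6][CH2:1][OH:3]` is one open chain. C9 carries three groups as drawn: a vinyl group, the nitrogen N2, which is double-bonded to C9 and bears one hydrogen, and an oxygen that links C9 to the methylene carbon C6. C6 is bonded to a second methylene carbon, C1, and C1 bears the hydroxyl oxygen O3, whose hydrogen is H3. Steps of two public data sets, computed anew, with the same pattern of forming, breaking and order-changing bonds between the same elements make up its class.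

In this step two bonds form and two break, and two further bonds change their order. The hydroxyl hydrogen H3 changes partners: O3-H3 breaks and N2-H3 forms. C6-C1 breaks, which cuts the two-carbon link of the chain, and C6-C9 forms, which joins the methylene carbon C6 to C9. C9-N2 drops to a single bond, and C1-O3 rises to a double bond. At the saddle point the reacting atoms C9, C6, C1, O3, H3 and N2 form a ring of six atoms.

One molecule becomes two, `C=C[C:9]1([NH2:2])[CH2:6]O1` and `[CH2:1]=[O:3]`. The linking oxygen keeps both its bonds, so C9, C6 and this oxygen now make up a new three-membered ring. C9 bears the vinyl group and an amino group, whose nitrogen N2 holds the former H3 as its second hydrogen. The other product is formaldehyde, in which C1 keeps its two hydrogens and bears O3 as a carbonyl oxygen.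

Both barriers are electronic energies in the gas phase, counted from the minimum at the reactant end of the path, on geometries from B3LYP-D3(BJ)/def2-SVP. This step's barrier reads 67.9 kcal/mol at M06-2X/def2-TZVP and 68.2 kcal/mol at ωB97M-V/def2-TZVP, a move by +0.3 kcal/mol. Of its class 31 steps are computed alike: for them that move has a median of -0.4 kcal/mol, and eight of ten lie between -1.3 kcal/mol and +0.8 kcal/mol: this step lies inside that span. The class's median move, -0.4 kcal/mol, is small: what counts on a next step of this class computed alike is the allowance: the barrier at M06-2X/def2-TZVP with the median added came within 1.2 kcal/mol of the barrier at ωB97M-V/def2-TZVP in eight of ten or more of these steps. On this step itself 67.9 kcal/mol with the median added gives 67.5 kcal/mol, 0.7 kcal/mol from the 68.2 kcal/mol at ωB97M-V/def2-TZVP: within that allowance; taken as it is, the barrier at M06-2X/def2-TZVP misses that at ωB97M-V/def2-TZVP by 0.3 kcal/mol; this step is one of the 31 steps counted.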